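`c12c([c:7]c(c(C(=O)C)c2)OC[CH:2]=[CH2:1])c2[C@H]([C@H](COC(=O)C)CC(c2o1)=O)c1cc(OC)c(O)cc1`

Let us put up C2-C7 and C1-C2, the bonds we want to watch, with the reaction as drawn: `c12c([c:7]c(c(C(=O)C)c2)OC[CH:2]=[CH2:1])c2[C@H]([C@H](COC(=O)C)CC(c2o1)=O)c1cc(OC)c(O)cc1>>c1(O)ccc([C@H]2[C@@H](CC(=O)c3c2c2[c:7]4c(OC[C@H:2]4[CH2:1])c(C(=O)C)cc2o3)COC(=O)C)cc1OC`. C2-C7 is the new bond. C1-C2 is a double bond on the left of the arrow, and on the right it falls to a single bond. The change drawn is a closure of a five-membered ring by an aryl radical at an allyl group.

What sits on the reacting atoms? In the reactant, C7 is the ring carbon with the unpaired electron. Its neighbours are the ring carbon bearing the ether oxygen and a carbon shared with the five-membered oxygen ring. An acetyl group stands on the other side of that oxygen-bearing carbon. C2 is the inner carbon of the allyl group, bonded to the methylene that carries the ether oxygen, and C1 is the terminal methylene. In the product, C1 is a methylene end with the unpaired electron, attached to C2, which is now a member of the new ring.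

So we ask two things of the geometry. How far apart are C2 and C7 at the saddle, and how long is C1-C2 there? In the reactant we have C1-C2 measuring 1.32 Å at the path's reactant end. The saddle point shows C2-C7 of length 2.27 Å at the transition state, alongside a C1-C2 distance of 1.35 Å at the saddle point. The product has a C2-C7 separation of 1.52 Å in the path's last minimum and a C1-C2 distance of 1.49 Å at the end of the path.

Now we turn to the energies: counting starts at the minimum on the reactant side, in gas-phase free energy (298 K and 1 atm, low modes treated after Grimme). The source of both energies and geometries is the neural network potential OrbMol v2. How high is the climb to this geometry? The calculation gives a barrier of 4.9 kcal/mol. And what is the balance of the whole step? For the product side we write down a reaction energy of -30.8 kcal/mol, from the first minimum to the last. The path began from one starting conformer. The potential was fitted to ωB97M-V in def2-TZVPD.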